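`[H]/N=[CH:3]/[C:7](C)=[C:9](/C)[O:2]N`

Bonds to make, break or change in order, by label, are C3-O2, C7-C3, C9-O2 and C9-C7, in this reaction: `[H]/N=[CH:3]/[C:7](C)=[C:9](/C)[O:2]N>>C[C:9]#[C:7]C.[H]/N=[CH:3]/[O:2]N`. The steps of one class all share one pattern of changing bonds between the same elements; in this step a carbon-oxygen bond forms, a carbon-carbon bond breaks, a carbon-oxygen bond breaks and a carbon-carbon double bond becomes a triple bond; the members are steps that start from one molecule, taken from a public data set and computed anew. Of a structure only the changing bonds, and which of them have an atom in common, decide on membership; 10 non-hydrogen atoms is the largest member's size.

The reactant is one open chain. At one end, an imine nitrogen carrying a hydrogen is double-bonded to C3, and C3 carries one hydrogen and is joined to C7. C7 carries a methyl group and is double-bonded to C9. C9 carries a methyl group of its own and O2, and O2 carries an amino group on its other side. The new bond C3-O2 joins two atoms that C7 and C9 separate in the reactant. C7-C3 breaks, and C9-O2 breaks. At the saddle point the reacting atoms C3, C7, C9 and O2 form a ring of four atoms. Two molecules come out of the step. One is an alkyne: C9-C7 is now a triple bond, and C7 and C9 each bear one methyl group. The other is a small open chain holding the new C3-O2 bond: C3 now bears the imine nitrogen, a hydrogen and O2, and O2 bears C3 and the amino nitrogen.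

The two barriers told here count from the minimum at the reactant end of the path; in this class one molecule passes through the saddle point; all at B3LYP-D3(BJ)/def2-SVP in the gas phase, the geometries and harmonic frequencies too. Zero-point energy is what a molecule's vibrations keep at absolute zero; a barrier takes in its change from starting point to saddle point. With zero-point energy the barrier of this step reads 84.3 kcal/mol, in electronic energy 87.7 kcal/mol: they differ by the correction, -3.4 kcal/mol. Four in five of 78 counted steps of the class show a correction from -4.2 kcal/mol to -2.4 kcal/mol, median -3.4 kcal/mol; this step's correction lies inside that range. An estimate for a further step of the class: its electronic barrier with 3.4 kcal/mol taken off, give or take 1.0 kcal/mol; at least four counted steps in five bear that out. For this step the median correction gives 84.3 kcal/mol, the computed barrier 84.3 kcal/mol: a gap of 0.0 kcal/mol, inside the margin.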